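The forecaster could see the two structures, the list of bonds that change, the level and the medium, and it could see no number from the calculation. The reaction as drawn is `[NH2:2][c:6]1[n:7][cH:11][cH:1][cH:5][n:9]1>>[CH2:1]1[CH:11]=[N:7][C:6](=[NH:2])[N:9]=[CH:5]1`.

The ring has six atoms, running C6, N7, C11, C1, C5, N9 and back to C6. C6 carries the amino group, whose nitrogen is N2, and it sits between the ring nitrogens N7 and N9. C1 lies across the ring from C6. H2 starts on N2 and ends on C1, so N2-H2 breaks and C1-H2 forms. Counting along N2, C6, N7, C11 and C1, the hydrogen moves between the two ends of a chain of five atoms. In the product, N2-C6, N7-C11 and C5-N9 are drawn as double bonds, C11-C1 and C1-C5 are drawn as single bonds, and C1 carries two hydrogens.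

From these drawings the forecaster reasoned that the whole width of the ring would separate N2 and C1 in the relaxed reactant. To reach both atoms at once, H2 would need a sharply folded ring, with C6 and C1 bent toward each other and the amino group tilted over the ring. The forecaster expected that distortion to cost a great deal. The forecaster expected the barrier to stand above those of ordinary sigmatropic shifts. The forecaster also expected the product to lie above the starting material. It reasoned that the saddle point should therefore look like the product, which would make the transition state late. The new C1-H2 bond should already be fairly short at that point, and N2-H2 should be stretched a good deal. H2 was expected to sit closer to carbon than to nitrogen.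

How high is the climb? For its height, the level is ωB97M-V/def2-TZVP//B3LYP-D3(BJ)/def2-SVP in the gas phase and the energies are given in electronic energy, unless something else is named; a barrier is counted from the minimum at the reactant end of the path. On the geometries optimised at B3LYP-D3(BJ)/def2-SVP, the saddle point's and those of the minima on both sides, the barrier in electronic energy above the minimum at the reactant end of the path in the gas phase comes to 94.0 kcal/mol at B3LYP-D3(BJ)/def2-SVP, 93.4 kcal/mol at M06-2X/def2-TZVP and 91.4 kcal/mol at ωB97M-V/def2-TZVP. The blind forecast of 92.0 kcal/mol for the barrier in electronic energy above the minimum at the reactant end of the path at ωB97M-V/def2-TZVP//B3LYP-D3(BJ)/def2-SVP in the gas phase came out 0.6 kcal/mol too high, which counts as a hit. Across the whole step the calculation has a reaction energy of 36.6 kcal/mol in electronic energy between the minima at the two ends of the path at ωB97M-V/def2-TZVP//B3LYP-D3(BJ)/def2-SVP in the gas phase. The path runs in one stage, through a saddle point with a single imaginary frequency of 1672i cm-1.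

Where does the hydrogen stand at that saddle point? On the nitrogen side, the optimised structures have an N2-H2 distance of 1.01 Å at the reactant end of the path and an N2-H2 distance of 1.41 Å at the transition state. The forecast of 1.48 Å for N2-H2 came out 0.07 Å too long, which counts as a hit. On the carbon side, the product end of the path has a C1-H2 distance of 1.11 Å at the product end of the path, and the saddle point has a C1-H2 distance of 1.63 Å at the transition state. The forecast of 1.32 Å for C1-H2 came out 0.31 Å too short. The guess that H2 would sit closer to carbon than to nitrogen does not hold.

Distances tell only part of the story for a chemist who wants to know what has happened to the bonds, and the rest of the ring is involved too. For this part, charges are IAO charges and bond orders are Wiberg bond orders in the IAO basis, at B3LYP-D3(BJ)/def2-SVP. The bonds to the moving hydrogen show an N2-H2 bond order of 0.43 at the transition state and a C1-H2 bond order of 0.37. Around the ring, the same structure has an N2-C6 bond order of 1.45, an N7-C11 bond order of 1.69 and a C5-N9 bond order of 1.69. The two ring bonds at C1 show a C11-C1 bond order of 1.17 and a C1-C5 bond order of 1.17.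

How far along the step does that put the structure? Measured between the two ends of the path, N2-H2 stands at 53% of its change in bond order, and C1-H2 stands at 41% of its change in bond order. On average the two forming and breaking bonds stand at 47% of their change in bond order, and the calculation assigns a synchronicity of 0.88 at the transition state. In the imaginary mode, the motion divides this way: of the stretching of the two forming and breaking bonds in the imaginary mode, N2-H2 makes up 51%, and of the stretching of the two forming and breaking bonds in the imaginary mode, C1-H2 makes up 49%. On the position of the saddle point along the path, the blind forecast that the transition state would be late does not hold: the saddle point is central.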